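The bonds to follow sit in this step: `[Au+:5]<-1(<-[C:1](#[C:2]1c1cc(NC(c2c(c3c(cccc3)cc2)O)=O)c(Cl)cc1[NH2:4])C)<-[P:3](C(C)(C)C)(C)C(C)(C)C>>[Au:5](<-[P:3](C(C)(C)C)(C(C)(C)C)C)[C:2]1c2cc(c(cc2[NH2+:4][C:1]=1C)Cl)NC(c1c(c2ccccc2cc1)O)=O`. By the drawing, C1-N4 forms while Au5-C1 breaks. OrbMol v2 (a neural network potential) gave both energies and geometries. The ligands on Au5 at the start include di-tert-butylmethylphosphine. The alkyne C1-C2 sits side-on on the same gold, with a methyl group on C1 and an aryl ring on C2. The step is the closure of a five-membered ring by a neighbouring heteroatom on a gold-bound alkyne. The amine N4 sits on the ring carbon next to the one holding C2, and that ring also carries a chloro group and an amide leading to a hydroxynaphthalene. The system is a cation with one charge, treated without a counterion.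

The forecaster saw the structures, the type of step, the method and a remark on the start, but no number. The forecaster took the phosphine for a strong, bulky donor that left the cationic gold less electrophilic than a phosphite-type ligand would, yet held the alkyne firmly and stayed far enough from the reacting edge to add little direct hindrance. The forecaster judged the aryl group on C2 the better stabiliser of positive charge, but reasoned that the geometry demanded attack at C1, with gold slipping toward C2 as that carbon became vinyl-bound. N4 was judged only a moderate nucleophile, weakened by its aryl ring with the chloro and amide groups, and the closure needed a bent approach with the alkyne distorted from linearity. Activation by the cationic metal was taken to offset much of this, leaving a modest barrier. The product gained a carbon-nitrogen sigma bond and a strong gold-vinyl bond, but it kept the charge on a ring ammonium-type nitrogen that had not lost its proton, and the forecaster therefore called the step only moderately downhill. The saddle point was placed early to central, with the ring constraint bringing N4 in before the bond had really formed and gold already well on its way toward C2.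

Now for the calculation. OrbMol v2 approximates ωB97M-V/def2-TZVPD; a small network taught at that level on like steps corrected the electronic energies. Zero-point energy is left out of the electronic energies. Numbers mean gas-phase electronic energy, measured from the starting form. The step passes over an activation barrier of 14.6 kcal/mol. The barrier is that of a single initial conformer. The guess of 13.0 kcal/mol for the barrier came out 1.6 kcal/mol too low. Only this one step of the cycle was computed. The second minimum sits 3.7 kcal/mol below the first. For end minus start the forecast was -8.0 kcal/mol, 4.3 kcal/mol too low. The profile also holds a return barrier of 18.3 kcal/mol.

Turn next to the geometry. Au5-C2 is 2.30 Å in the first minimum, 2.11 Å in the transition state and 2.07 Å in the second minimum. At the transition state C2-C1 is 1.26 Å; it is 1.22 Å in the first minimum and 1.33 Å in the second minimum. The angle Au5-C2-C1 moves from 76° through 111° in the transition state to 132°. Au5-P3 is 2.30 Å in the first minimum, 2.31 Å in the transition state and 2.32 Å in the second minimum, and the angle P3-Au5-C2 moves from 173° in the transition state to 174° in the second minimum. C1-N4 moves from 2.31 Å in the transition structure to 1.53 Å in the second minimum. On C1-N4 in the transition structure the forecaster offered 2.02 Å, which is 0.29 Å too short. At the saddle point Au5-C1 reads 2.82 Å; it is 2.32 Å in the first minimum and 3.12 Å in the second minimum. The forecast of 2.70 Å for Au5-C1 at the saddle point was 0.12 Å too short.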